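`O=C(C(F)(F)F)/[C:6](=[CH:9]/[CH:4]=[CH2:1])[CH:7]=[CH2:3]`

One bond to make, C1-C3, and none to break outright, in the reaction `O=C(C(F)(F)F)/[C:6](=[CH:9]/[CH:4]=[CH2:1])[CH:7]=[CH2:3]>>O=C(C(F)(F)F)[C:6]1=[CH:7][CH2:3][CH2:1][CH:4]=[CH:9]1`. As drawn, from left to right, this step is a 6 pi electrocyclic ring closure.

The reactant `[CH2:1]=[CH:4]/[CH:9]=[C:6](\[CH:7]=[CH2:3])C(=O)C(F)(F)F` is an open chain of six carbons in the sequence C1, C4, C9, C6, C7, C3. It has three double bonds, C1-C4, C9-C6 and C7-C3, linked by the single bonds C4-C9 and C6-C7. C1 and C3 are the two chain ends, each a terminal methylene carbon with two hydrogens. C4, C7 and C9 each carry one hydrogen. C6 is the one carbon of the chain with a substituent: a trifluoroacetyl group, that is, a ketone carbonyl whose other side is a trifluoromethyl group. Seen from C6, the chain has two arms: a vinyl group made of C7 and C3, and the longer arm C9, C4, C1, which ends in its methylene. The group on C6 therefore stands on the central double bond, away from both ends that join.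

Around the chain, every bond shifts. C1-C4 drops to a single bond, C9-C6 drops to a single bond, and C7-C3 drops to a single bond. C4-C9 rises to a double bond, and C6-C7 rises to a double bond. No hydrogen moves, and the carbon-oxygen double bond stands unchanged in both drawings.

The product `O=C([C:6]1=[CH:7][CH2:3][CH2:1][CH:4]=[CH:9]1)C(F)(F)F` has a new six-membered carbon ring, closed by C1-C3, with C1 and C3 now neighbouring ring methylene carbons. Its ring double bonds are C4-C9 and C6-C7, and C6 bears the trifluoroacetyl group as a ring alkene carbon.

Geometries from B3LYP-D3(BJ)/def2-SVP; on them electronic energies in the gas phase, barriers from the reactant at its lowest located minimum. 24.3 kcal/mol at B3LYP/def2-SVP, 22.9 kcal/mol at B3LYP-D3(BJ)/def2-SVP: this step's barrier moves by -1.4 kcal/mol between the two. Over 171 steps of the class, computed alike, that change has a median of -1.5 kcal/mol; its middle eight tenths run from -3.3 kcal/mol to -1.0 kcal/mol: this step lies inside that span. Add the class's median to a barrier at B3LYP/def2-SVP: in eight of ten or more of these steps the sum lay within 1.8 kcal/mol of the barrier at B3LYP-D3(BJ)/def2-SVP; on a next step of the class allow for as much. Held against this step: the sum, 22.8 kcal/mol, lies 0.1 kcal/mol from the barrier at B3LYP-D3(BJ)/def2-SVP, 22.9 kcal/mol: inside the allowance.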